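`F[C:8]F.CC[C:1](C=O)=[CH2:6]`

The bonds that have to be made are C8-C6 and C8-C1, in the reaction `F[C:8]F.CC[C:1](C=O)=[CH2:6]>>CC[C@@:1]1(C=O)[C:8](F)(F)[CH2:6]1`. As drawn, from left to right, this step is an addition of a singlet carbene to an alkene (cyclopropanation). One partner, `F[C:8]F`, consists of the carbon C8 with two fluorine atoms on it. The other, `[CH2:6]=[C:1](C=O)CC`, has a methylene end, C6, joined by a double bond to C1, and C1 also carries an ethyl group and a carbonyl group. Both new bonds end on C8, and they start from the two carbons of that double bond. Nothing breaks outright in the drawing: C6-C1 drops to a single bond. In the drawn product `CC[C@:1]1(C=O)[CH2:6][C:8]1(F)F` a three-membered ring stands, with the two fluorine atoms on one ring carbon and the ethyl and carbonyl groups on another. C8 goes from two bonds in the drawing of the partner to four in the product. The ethyl and carbonyl groups stay on C1, and C6 keeps its two hydrogens. The drawing fixes which atoms are bonded at each end and says nothing of the path between them.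

The energies come next, and with them a convention. The level is B3LYP-D3(BJ)/def2-SVP in the gas phase, the energies are given in electronic energy and a barrier is counted from the complex of the two partners, unless something else is named. By bond order is meant the Wiberg bond order in the IAO basis, by charge the IAO charge. Take the distances from C8 to C6 and to C1: once 25% of the stretch of the path in which the bonds change lies behind, the electronic energy at B3LYP-D3(BJ)/def2-SVP in the gas phase has come to 3.5 kcal/mol above the complex of the two partners; C8-C6 measures 2.20 Å (bond order 0.27), C8-C1 measures 2.71 Å (0.17). Where does the transition state lie? The transition state is reached at 34% of the stretch of the path in which the bonds change. What do C8-C6 and C8-C1 look like at that saddle point? Once 34% of the stretch of the path in which the bonds change lies behind, the electronic energy at B3LYP-D3(BJ)/def2-SVP in the gas phase has come to 4.1 kcal/mol above the complex of the two partners; C8-C6 measures 2.03 Å (bond order 0.41), C8-C1 measures 2.61 Å (0.26). How high is it? For this step the path has a barrier that comes to 4.1 kcal/mol in electronic energy above the complex of the two partners at B3LYP-D3(BJ)/def2-SVP in the gas phase. Beside it stands a barrier that comes to 10.5 kcal/mol in electronic energy above the complex of the two partners at ωB97M-V/def2-TZVP//B3LYP-D3(BJ)/def2-SVP in the gas phase. The shape of the transition state is s-trans: the carbonyl group on C1 has its oxygen on the side of its bond to C1 away from the double bond C6-C1. How far have the two forming bonds come at that point? The two forming bonds have made 34% of their change in bond order at the transition state, on average: by that measure (under 40% early, over 60% late) it is early; where it lies on the way, in per cent of the stretch, is another measure. Along the path the bonds change in one stage.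

The pair to read at the next point is again C8-C6 and C8-C1: once 96% of the stretch of the path in which the bonds change lies behind, the electronic energy at B3LYP-D3(BJ)/def2-SVP in the gas phase has come to 35.3 kcal/mol below the complex of the two partners; C8-C6 measures 1.46 Å (bond order 1.01), C8-C1 measures 1.74 Å (0.76). The path goes on beyond the point at 96% of that stretch: the energy there is still 11.9 kcal/mol above the minimum at the product end of the path. The calculation gives a reaction energy of -47.2 kcal/mol in electronic energy between the minima at the two ends of the path at B3LYP-D3(BJ)/def2-SVP in the gas phase.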